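`CC(=O)OC[Si:9](C)(C)[N:1](C)[C:3](C)=[O:6]`

Which bonds have to be made and broken? Read Si9-O6 and Si9-N1 off this reaction: `CC(=O)OC[Si:9](C)(C)[N:1](C)[C:3](C)=[O:6]>>CC(=O)OC[Si:9](C)(C)[O:6]/[C:3](C)=[N:1]/C`. As drawn, from left to right, this step is a 1,3-shift of a silyl group from nitrogen to oxygen.

Start with the reactant. Its silicon, Si9, carries four groups: two methyl groups, a methylene group and the nitrogen N1. The methylene group carries the single-bonded oxygen of an acetate ester, so the ester stands one carbon away from silicon. What does N1 bear? Three partners: Si9, a methyl group and the carbonyl carbon C3. C3 in turn bears a methyl group of its own and a double bond to the oxygen O6. So you are looking at an acetamide whose nitrogen carries a methyl group and a silyl group. Neither this molecule nor the product has a formal charge on any atom.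

Where does silicon find its new partner? At O6, the carbonyl oxygen of that amide, three bonds away from Si9 along the chain Si9, N1, C3, O6. All four reacting atoms lie in that chain. And what stays where it is? The two methyl groups and the methylene group on Si9, the methyl group on N1, the methyl group on C3 and the whole ester keep the atoms that carry them.

Now the changes. Si9-O6 forms and Si9-N1 breaks. N1-C3 rises to a double bond, and C3-O6 drops to a single bond. What is new in the product? O6 now bridges Si9 and C3, and N1 bears its methyl group and a double bond to C3.

Geometries from B3LYP-D3(BJ)/def2-SVP; on them electronic energies in the gas phase, barriers from the reactant at its lowest located minimum. Between M06-2X/def2-TZVP and ωB97M-V/def2-TZVP this step's barrier moves by -2.3 kcal/mol: from 15.7 kcal/mol to 13.4 kcal/mol. Eight of ten of the 92 steps of its class computed alike show a move between -1.7 kcal/mol and -0.8 kcal/mol, with a median of -1.3 kcal/mol: this step lies under the lower end of that span. For a next step of this class computed alike: add the class's median to the barrier at M06-2X/def2-TZVP and allow for 0.5 kcal/mol: in eight of ten or more of these steps the sum lay that near the barrier at ωB97M-V/def2-TZVP. For this step the sum is 14.4 kcal/mol and the barrier at ωB97M-V/def2-TZVP 13.4 kcal/mol: 1.0 kcal/mol apart, outside the allowance; without the median added the miss is 2.3 kcal/mol; this step is one of the 92 steps counted.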